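What has to be made and what has to be broken on the way across `CO[C:2](=[CH2:7])[CH2:5][O:1][C:8](OC)=[S:6]>>CO[C:2]([CH2:7][S:6][C:8](OC)=[O:1])=[CH2:5]`?

The bond to be made is S6-C7, and the bond to be broken is O1-C5. As drawn, from left to right, this step is a [3,3] rearrangement of an O-allylic thiono compound to the S-allylic thiolo compound, drawn as one step. The left side is one molecule, `[CH2:7]=[C:2]([CH2:5][O:1][C:8](=[S:6])OC)OC`: a chain of three carbons, C5, C2 and C7, is tied through C5 to O1, and O1 is bonded to the thiocarbonyl carbon C8. Sulfur S6 stands at the end of that carbon's double bond, and C7 is the methylene end of the double bond in the three-carbon chain. The right side is again one molecule, `[CH2:5]=[C:2]([CH2:7][S:6][C:8](=[O:1])OC)OC`, an isomer of the left one: the three-carbon chain is now tied through C7 to S6, and O1 is the oxygen of a carbonyl group at C8. Six atoms take part, in the chain S6, C8, O1, C5, C2, C7, whose two ends are S6 and C7. C8-O1 rises to a double bond and S6-C8 drops to a single bond. C5-C2 rises to a double bond and C2-C7 drops to a single bond, and C5 is the methylene end on the right side. C2 bears a methoxy group on both sides, and C8 bears a second methoxy group.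

A reaction energy here is the product side's energy less the reactant side's, taken between the reactant and the product, each at its lowest located minimum; throughout this class one molecule becomes another; everything here is at B3LYP-D3(BJ)/def2-SVP in the gas phase, the geometries and harmonic frequencies too. A correction of -0.9 kcal/mol leads from this step's reaction energy of -15.4 kcal/mol in electronic energy to -16.3 kcal/mol with zero-point energy. Zero-point energy is what vibrations hold even at absolute zero; no molecule is gained or lost here, so the correction reflects stiffer or softer vibrations, not more or fewer of them. Taking every class together, over 14,077 computed steps in which one molecule becomes another, none larger than 26 non-hydrogen atoms, the corrections centre on a median of 0.0 kcal/mol, with four in five between -0.9 kcal/mol and +1.8 kcal/mol; for any such step of a class not counted here the electronic reaction energy stands as the estimate; margin 1.8 kcal/mol. Within the class, over 344 counted steps, the correction has its median at -0.8 kcal/mol; -1.0 kcal/mol to -0.7 kcal/mol holds four of five; this step lies inside that range. The class's rule gives a further step's reaction energy with zero-point energy as its electronic reaction energy less 0.8 kcal/mol, give or take 0.2 kcal/mol, that range's farthest reach from its median; what the margin covers is the correction's spread, not the error of a reaction energy. Here the rule by the count of molecules leaves -15.4 kcal/mol as it stands, and the calculation gives -16.3 kcal/mol: a gap of 0.9 kcal/mol, inside that rule's margin of 1.8 kcal/mol. The class's rule on this step: -15.4 kcal/mol less 0.8 kcal/mol gives -16.2 kcal/mol, 0.1 kcal/mol from the computed -16.3 kcal/mol, inside the class's margin of 0.2 kcal/mol; of the two the class's rule lands nearer.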